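Which bonds have to be made and broken to turn the two molecules on the left of `Fc1cccc([C:6]([CH:5]=[C:8]=[O:9])=[O:2])c1.[CH:3]#[CH:4]>>Fc1cccc(-[c:6]2[cH:5][c:8](=[O:9])[cH:4][cH:3][o:2]2)c1` into the one on the right?

Two bonds have to be made, O2-C3 and C8-C4, and each ties one end of the alkyne to the other molecule.

As drawn, from left to right, this step is a [4+2] cycloaddition of an alpha-oxoketene with an alkyne to a 4H-pyran-4-one.

On the left stand two molecules. In the alpha-oxoketene, C6 carries the carbonyl oxygen O2 and a fluorophenyl ring, with its fluorine meta to C6. C6 is also joined to C5, a carbon with one hydrogen, and C5 is double-bonded to C8, which in turn is double-bonded to O9. In the alkyne, a triple bond joins C3 and C4, and each of these carbons has one hydrogen.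

On the right stands one molecule, built on a six-membered ring of O2, C3, C4, C8, C5 and C6. O9 is the ketone oxygen on C8, and the fluorophenyl ring sits on C6.

The drawing breaks no bond outright; its other changes are changes of bond order. O2-C6 drops to a single bond, and so does C5-C8. C6-C5 rises to a double bond, and C3-C4 goes from triple to double.

Both levels are run on one set of geometries, from B3LYP-D3(BJ)/def2-SVP; reaction energies are differences between the separate, relaxed molecules of the two sides; all energies are electronic energies in the gas phase.

This step's reaction energy is -64.5 kcal/mol at B3LYP-D3(BJ)/def2-SVP and -57.1 kcal/mol at B3LYP-D3(BJ)/def2-TZVP, a shift of +7.4 kcal/mol.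

In this class, with 277 steps counted, the shift has its median at +7.7 kcal/mol; +7.0 kcal/mol to +8.8 kcal/mol holds eight of ten; among those counted, this step lies inside that span.

For a further step of this class, add 7.7 kcal/mol to the value at B3LYP-D3(BJ)/def2-SVP, and the result estimates its reaction energy at B3LYP-D3(BJ)/def2-TZVP, with a margin of 1.1 kcal/mol (how far the span above reaches from its median); the margin tells how well the one level can stand in for the other in this class, not how accurate either is.

This step by the rule: -64.5 kcal/mol plus 7.7 kcal/mol comes to -56.8 kcal/mol; the value computed at B3LYP-D3(BJ)/def2-TZVP is -57.1 kcal/mol; the difference, 0.3 kcal/mol, is inside the margin.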